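`CC(=O)/[CH:3]=[CH:1]/COC/[CH:5]=[CH:9]/[CH:7]=[CH2:4]`

An acetyl group sits on C3 in the step `CC(=O)/[CH:3]=[CH:1]/COC/[CH:5]=[CH:9]/[CH:7]=[CH2:4]>>CC(=O)[C@@H:3]1[CH2:4][CH:7]=[CH:9][C@@H:5]2COC[C@H:1]21`.

As drawn, from left to right, this step is an intramolecular Diels-Alder reaction.

What sits at the other reacting atoms? C1, joined to C3 by a double bond, carries a methylene group that leads through the ether oxygen and a second methylene group to C5. C5 stands at one end of the diene, whose carbons run C5, C9, C7, C4, and C4 is a methylene end. The double bonds C3-C1 and C9-C5 are both drawn E in the reactant.

What is each molecule? The reactant is a single open chain: an ether with the acetyl-bearing alkene on one arm and the diene on the other. The product is a single molecule as well, with a six-membered carbon ring fused to a five-membered ring that holds the oxygen, and with the acetyl group as a substituent on the six-membered ring.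

Which bonds are new, and which are gone? C4-C3 forms and C5-C1 forms, and the two rings share this second new bond. What is gone is three double bonds: C3-C1, C9-C5 and C4-C7 each drop to a single bond. C7-C9 rises to a double bond.

What does the product carry that the reactant lacks? C3, C5 and C1 are drawn as stereocentres.

The level is B3LYP-D3(BJ)/def2-SVP in the gas phase, for geometries and harmonic frequencies too; the class is one in which one molecule becomes another; each reaction energy is the difference between the reactant and the product, each at its lowest located minimum: what the product side has, less what the reactant side has; free energies are for ideal gases at 298.15 K, each species at 1 atm.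

For this step the calculation gives a reaction energy of -28.8 kcal/mol in electronic energy and of -21.5 kcal/mol in free energy: its correction is +7.3 kcal/mol.

Of this correction +2.3 kcal/mol is zero-point energy and thermal enthalpy and +5.0 kcal/mol the entropy term.

Class aside, over 14,077 computed steps in which one molecule becomes another, none larger than 26 non-hydrogen atoms, the middle one of the corrections is 0.0 kcal/mol; four in five stay between -1.7 kcal/mol and +2.8 kcal/mol; a step of an unknown class can go by its electronic reaction energy alone, give or take 2.8 kcal/mol.

In this one class 360 steps are counted: median correction +7.5 kcal/mol, four fifths of them between +6.3 kcal/mol and +9.1 kcal/mol; this step lies inside that range.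

For a further step of the class: add 7.5 kcal/mol to its electronic reaction energy to obtain the one in free energy; margin 1.6 kcal/mol, that range's farthest reach from its median; both margins are on the correction between the two kinds of energy, neither on the level's own error.

This step by the coarser rule: -28.8 kcal/mol unchanged, against -21.5 kcal/mol from the calculation, a gap of 7.3 kcal/mol, outside that rule's margin of 2.8 kcal/mol.

With the class's median instead, -28.8 kcal/mol plus 7.5 kcal/mol makes -21.3 kcal/mol, 0.2 kcal/mol away from the computed -21.5 kcal/mol, inside the class's margin of 1.6 kcal/mol; of the two the class's rule lands nearer.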